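`c1ccc([N-:9][N+:4]#[CH:5])cc1.FC(F)(F)C[C:7]#[CH:1]>>FC(F)(F)C[c:7]1[n:9](-c2ccccc2)[n:4][cH:5][cH:1]1`

`c1ccc([N-:9][N+:4]#[CH:5])cc1.c1coc(C[C:7]#[CH:1])n1>>c1ccc(-[n:9]2[n:4][cH:5][cH:1][c:7]2Cc2ncco2)cc1`

The two reactions shown share their class: either one, taken from left to right as drawn, is a 1,3-dipolar cycloaddition of a nitrile imine to an alkyne.

One change between the two: the trifluoromethyl member has a trifluoromethyl group where the oxazol-2-yl member has an oxazol-2-yl group, and that group belongs to the alkyne partner. Left-hand side, both members: two molecules. One is the nitrile imine, with a phenyl ring on N9, which carries the formal minus charge; N9 is bonded to N4, which carries the formal plus charge; and N4 is triple-bonded to C5, a carbon with one hydrogen. The other is a terminal alkyne: C1 bears the hydrogen, C7 is the inner carbon, and C1-C7 is the triple bond. Right-hand side, both members: one molecule, a pyrazole with the five ring atoms N9, N4, C5, C1 and C7. Two bonds are new, C5-C1 and N9-C7. No bond is drawn as breaking; what is gone is the triple bond in C5-N4 and in C1-C7, both of which stand as ring bonds on the right, and the two formal charges. Where the changed group sits: on the left, on a methylene carbon bonded to C7, which puts it neither on a reacting atom nor next to one, but one carbon further off. On the right, that methylene carbon hangs on ring atom C7, now bonded to N9 as well, and the group stands one carbon away from the ring.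

Lower means further towards the negative; at 1.0 kcal/mol or less apart, two reaction energies are too close to call; either member's reaction energy is a difference between the separate, relaxed molecules of the two sides: right-hand side less left-hand side; structures are not part of the comparison: reactants and products are those optimised at B3LYP-D3(BJ)/def2-SVP for both levels; gas phase and electronic energy are common to the four reaction energies.

At B3LYP-D3(BJ)/def2-SVP the reaction energy of the trifluoromethyl member is -109.5 kcal/mol and that of the oxazol-2-yl member -110.3 kcal/mol; neither is named as the lower, since 0.8 kcal/mol is too close to call.

The trifluoromethyl member has a reaction energy of -100.5 kcal/mol at B3LYP-D3(BJ)/def2-TZVP, the oxazol-2-yl member one of -101.7 kcal/mol: a difference of 1.2 kcal/mol, and the oxazol-2-yl member lies lower.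

On paper, the oxazol-2-yl member's reaction forwards and the trifluoromethyl member's backwards add up to an exchange, whose energy is the oxazol-2-yl member's reaction energy less the trifluoromethyl member's.

On going from B3LYP-D3(BJ)/def2-SVP to B3LYP-D3(BJ)/def2-TZVP the reaction energy of the trifluoromethyl member shifts by +9.0 kcal/mol, the one of the oxazol-2-yl member by +8.6 kcal/mol; the difference was -0.8 kcal/mol and becomes -1.2 kcal/mol: a change of 0.4 kcal/mol.

The count for this class covers 114 pairs built from 136 reactions: the median shift of a reaction energy is 8.6 kcal/mol in size, the median change of a difference 0.5 kcal/mol; eight in ten differences change by 0.9 kcal/mol or less; a lower member can be named at B3LYP-D3(BJ)/def2-SVP in 87 pairs: at B3LYP-D3(BJ)/def2-TZVP the same member is lower in 85, the other in none, and the call is too close in 2; the pairs counted for the class include this pair.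

On a further pair from this class, no correction is applied: the difference at B3LYP-D3(BJ)/def2-SVP is taken over at B3LYP-D3(BJ)/def2-TZVP, and eight times out of ten that misses by 0.9 kcal/mol or less; the ranking is kept in 85 of 87 ranked pairs; for a single reaction energy the median shift is 8.6 kcal/mol: at least twice a difference's 0.5 kcal/mol; agreement between the two settings is counted; the accuracy of either level is a separate matter.

Held against that rule, this pair's difference changes by 0.4 kcal/mol, within the rule's 0.9 kcal/mol; at B3LYP-D3(BJ)/def2-SVP no lower member can be named, while at B3LYP-D3(BJ)/def2-TZVP the oxazol-2-yl member lies lower.

How often such an estimate holds was counted on some computed cases of the class; for further cases it may hold less often.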